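How high is the barrier for `O=[C:2]1[CH2:8][C:4](c2ccccc2F)=[CH:9][CH2:6][O:3]1` to split into `O=C=O` and `C=CC(=C)c1ccccc1F`, and by how much does that number differ from one level of theory to another?

Two bonds have to break, C8-C2 and C6-O3. Three bonds gain order: C8-C4 rises to a double bond, C9-C6 rises to a double bond and O3-C2 rises to a double bond. C4-C9 drops to a single bond. The drawn reactant shows where these atoms stand: C2, C8, C4, C9, C6 and O3 make up a six-membered ring, C2 carries the carbonyl oxygen, and C4 carries the fluorophenyl ring. On the product side, C2 holds its two oxygens, O3 among them, while C8, C4, C9 and C6 make up the four-carbon chain of the diene, with C8 and C6 as its methylene ends and the fluorophenyl ring still on C4. As drawn, from left to right, this step is a retro-hetero-Diels-Alder loss of carbon dioxide from a 3,6-dihydro-2-pyranone to a diene.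

The saddle point and the minima on both sides were optimised at B3LYP-D3(BJ)/def2-SVP, and each other level is a single point on those geometries. Two questions are open. How high does the saddle point stand above the reactant at each level? And does the reaction energy keep one sign across the levels?

Barriers are counted from the reactant at its lowest located minimum; unless something else is named they are given in electronic energy, in the gas phase, at B3LYP-D3(BJ)/def2-SVP. The level of the optimisation itself gives a barrier of 36.9 kcal/mol in electronic energy above the reactant at its lowest located minimum at B3LYP-D3(BJ)/def2-SVP in the gas phase. The first single point changes the basis set alone, and the calculation then has a barrier of 34.0 kcal/mol in electronic energy above the reactant at its lowest located minimum at B3LYP-D3(BJ)/def2-TZVP//B3LYP-D3(BJ)/def2-SVP in the gas phase. Three other functionals come next, all on that same basis set. The first of them gives a barrier of 44.5 kcal/mol in electronic energy above the reactant at its lowest located minimum at M06-2X/def2-TZVP//B3LYP-D3(BJ)/def2-SVP in the gas phase. The second yields a barrier of 42.9 kcal/mol in electronic energy above the reactant at its lowest located minimum at ωB97M-V/def2-TZVP//B3LYP-D3(BJ)/def2-SVP in the gas phase. The third has a barrier of 41.9 kcal/mol in electronic energy above the reactant at its lowest located minimum at ωB97X-D/def2-TZVP//B3LYP-D3(BJ)/def2-SVP in the gas phase.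

What of the two products, carbon dioxide and the diene, against the reactant? The level of the optimisation has a 4.2 kcal/mol reaction energy in electronic energy between the separate, relaxed molecules of the two sides at B3LYP-D3(BJ)/def2-SVP in the gas phase. The change of basis set alone gives a -2.4 kcal/mol reaction energy in electronic energy between the separate, relaxed molecules of the two sides at B3LYP-D3(BJ)/def2-TZVP//B3LYP-D3(BJ)/def2-SVP in the gas phase. The first of the three other functionals gives a 3.2 kcal/mol reaction energy in electronic energy between the separate, relaxed molecules of the two sides at M06-2X/def2-TZVP//B3LYP-D3(BJ)/def2-SVP in the gas phase. The second yields a 2.9 kcal/mol reaction energy in electronic energy between the separate, relaxed molecules of the two sides at ωB97M-V/def2-TZVP//B3LYP-D3(BJ)/def2-SVP in the gas phase. The third has a 1.3 kcal/mol reaction energy in electronic energy between the separate, relaxed molecules of the two sides at ωB97X-D/def2-TZVP//B3LYP-D3(BJ)/def2-SVP in the gas phase.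

How far does each barrier stand from the one at the level of the optimisation? For the basis set, in electronic energy in the gas phase, the change from B3LYP-D3(BJ)/def2-SVP to B3LYP-D3(BJ)/def2-TZVP//B3LYP-D3(BJ)/def2-SVP lowers the barrier, counted from the reactant at its lowest located minimum, by 2.9 kcal/mol. Among the other functionals, in electronic energy in the gas phase, the change from B3LYP-D3(BJ)/def2-SVP to M06-2X/def2-TZVP//B3LYP-D3(BJ)/def2-SVP raises the barrier, counted from the reactant at its lowest located minimum, by 7.6 kcal/mol. Next, in electronic energy in the gas phase, the change from B3LYP-D3(BJ)/def2-SVP to ωB97M-V/def2-TZVP//B3LYP-D3(BJ)/def2-SVP raises the barrier, counted from the reactant at its lowest located minimum, by 6.0 kcal/mol. Then, in electronic energy in the gas phase, the change from B3LYP-D3(BJ)/def2-SVP to ωB97X-D/def2-TZVP//B3LYP-D3(BJ)/def2-SVP raises the barrier, counted from the reactant at its lowest located minimum, by 5.1 kcal/mol.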